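In `O=[C:5]1[C:4](O)(O)[C@H:8]1O>>O=[CH:5][C:8](O)=[C:4](O)O`, C5-H8 has to form, and C8-H8 and C4-C5 have to break. In this step a carbon-hydrogen bond forms, a carbon-carbon bond breaks, a carbon-hydrogen bond breaks and a carbon-carbon single bond becomes a double bond; the steps of its class, steps that start from one molecule, taken from two public data sets and computed anew, all share this pattern of bonds between the same elements. Membership goes by the changing bonds and by which of them share an atom, not by what else the molecule bears; the largest member has 10 non-hydrogen atoms.

What is the reactant? It is a three-membered carbon ring built from C4, C5 and C8. C5 is a ketone carbon, joined to its oxygen by a double bond. C4 bears two hydroxyl groups. C8 bears one hydroxyl group and H8, and it is drawn as a stereocentre.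

Where does the hydrogen go? C8-H8 breaks and C5-H8 forms, and H8 passes from C8 to C5. These two carbons, the ones that share H8 in the step, are directly bonded in the ring.

What becomes of the ring? C4-C5 breaks, and this opens the ring to an open chain of three carbons with C8 in the middle. C4-C8 rises to a double bond. At the saddle point the reacting atoms form a ring of four atoms.

What is new in the product? C5 now bears the former H8 beside its oxygen, as the carbon of an aldehyde end. C8 and C4 are the two carbons of the new double bond, C8 with its one hydroxyl group and C4 with its two.

Electronic energies in the gas phase, barriers from the minimum at the reactant end of the path; both levels on geometries from B3LYP-D3(BJ)/def2-SVP. -0.2 kcal/mol: by so much this step's barrier moves from M06-2X/def2-TZVP, 52.5 kcal/mol, to ωB97M-V/def2-TZVP, 52.3 kcal/mol. Of its class 309 steps are computed alike: for them that move has a median of +0.2 kcal/mol, and eight of ten lie between -1.6 kcal/mol and +1.3 kcal/mol: this step lies inside that span. A small median move, +0.2 kcal/mol: the allowance is what to mind; for a next step computed alike expect the barrier at ωB97M-V/def2-TZVP within 1.8 kcal/mol of its barrier at M06-2X/def2-TZVP plus the class's median: eight of ten or more of the counted steps lay inside. Left as it stands, this step's 52.5 kcal/mol at M06-2X/def2-TZVP lies 0.2 kcal/mol from its barrier at ωB97M-V/def2-TZVP; the class's median added gives a sum of 52.7 kcal/mol, 0.4 kcal/mol away: within the allowance; here the barrier at M06-2X/def2-TZVP taken as it is lies nearer than the sum. This step is itself among the 309 steps counted.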